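`[CH:7]#[N+:8][CH2-:4].CS[C:1](C)=[CH2:2]`

C1 of the sulfide carries a methyl group and a methylthio group, and its double-bond partner C2 is a methylene end with two hydrogens. On the other molecule, C7 carries one hydrogen and C4 two hydrogens, with N8 between them and no substituent anywhere on that chain.

Now each partner in turn. `C#[N+][CH2-]`, labelled `[CH:7]#[N+:8][CH2-:4]`, is a three-atom chain of carbon, nitrogen and carbon: a triple bond joins the terminal carbon C7 to N8, N8 has a formal plus charge, and C4 has a formal minus charge. `C=C(C)SC`, labelled `CS[C:1](C)=[CH2:2]`, is a small sulfide with a carbon-carbon double bond: the sulfur holds a methyl group on one side and C1 on the other.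

The whole change as drawn is `[CH:7]#[N+:8][CH2-:4].CS[C:1](C)=[CH2:2]>>CS[C@@:1]1(C)[CH:7]=[N:8][CH2:4][CH2:2]1`. In the same step, C7-C1 forms, C4-C2 forms, and C1-C2 drops to a single bond.

The product `CS[C@@]1(C)C=NCC1` is a five-membered ring of four carbons and one nitrogen. With labels it is `CS[C@@:1]1(C)[CH:7]=[N:8][CH2:4][CH2:2]1`. Going round from C1, the ring runs through C7, N8, C4 and C2, then back to C1. C7 keeps its hydrogen and carries a double bond to N8. C4 and C2 are neighbouring methylene groups in the ring, each with two hydrogens. The methyl and methylthio groups both stay on C1, which has no hydrogen and is bonded to C7 and C2 in the ring. That gives C1 four different groups, and the product is drawn with one configuration there. Note to self: the drawn product carries no formal charges.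

As drawn, this reaction is a 1,3-dipolar cycloaddition of a nitrile ylide to an alkene; a card of that class is counted over 36 such reactions that we have computed ourselves, each with a path that joins its two ends; all of them are computed here along the path that bonds the substituted carbon of the alkene to the nitrile carbon of the dipole, and pair a nitrile ylide with a 1,1-disubstituted alkene or a monosubstituted alkene. The level is ωB97M-V/def2-TZVP//B3LYP-D3(BJ)/def2-SVP in the gas phase, the energies are electronic, and a barrier counts from the separated molecules. The card's barriers have a median of 4.7 kcal/mol; eight of ten lie between 0.2 kcal/mol and 10.2 kcal/mol. Tried on its own members, each left out in turn, the median of the others misses the calculated barrier by 3.7 kcal/mol on the mean; 22% of these estimates lie within two kcal/mol. This reaction's own estimate, made without it, is 4.6 kcal/mol. Calculated, the barrier is 8.0 kcal/mol. Among the card's barriers this one lies inside the span that holds eight of ten. The estimate is 3.4 kcal/mol too low; this miss is about as large as the card's mean error, 3.7 kcal/mol. At the saddle point, C7-C1 measures 2.39 Å to 2.56 Å in eight of ten of the card's reactions, 2.48 Å by the card's estimate and 2.42 Å in the calculation; C4-C2 measures 2.36 Å to 2.51 Å in eight of ten of the card's reactions, 2.44 Å by the card's estimate and 2.44 Å in the calculation. By how far its bonds have changed, this is an early transition state.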